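Two substituents stand on the five-membered carbon ring in `CC(C)[C:3]1=[CH:4][CH:9]=[CH:2][C@H:6]1[B:5](C)C>>CC(C)[C:3]1=[CH:6][C@H:2]([B:5](C)C)[CH:9]=[CH:4]1`: the dimethylboryl group on C6, the one saturated ring carbon, and the isopropyl group on C3, a direct neighbour of C6. The other neighbour of C6 is C2. On the right-hand side boron is bonded to C2, and the isopropyl group is still on C3. So B5-C2 forms and B5-C6 breaks. Within the ring, C6-C3 rises to a double bond and C9-C4 rises to a double bond, while C2-C9 drops to a single bond and C4-C3 drops to a single bond. The step drawn here, read from left to right, is a [1,5]-sigmatropic shift of a boryl group around a cyclopentadiene ring.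

The saddle point of this step and the minima on both sides were optimised at B3LYP-D3(BJ)/def2-SVP; each further level is a single point on those geometries. Two questions stay open for this one saddle point. How high is the barrier at each level? And how large is the reaction energy between the two ring isomers at each level?

Barriers are counted from the reactant at its lowest located minimum; unless something else is named they are given in electronic energy, in the gas phase, at B3LYP-D3(BJ)/def2-SVP. For the passage of boron from C6 to C2 the calculation finds a barrier of 3.6 kcal/mol in electronic energy above the reactant at its lowest located minimum at B3LYP-D3(BJ)/def2-SVP in the gas phase. The step as a whole comes with a reaction energy of 0.3 kcal/mol in electronic energy between the separate, relaxed molecules of the two sides at B3LYP-D3(BJ)/def2-SVP in the gas phase.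

The first single point changes the basis set alone. It returns a barrier of 4.4 kcal/mol in electronic energy above the reactant at its lowest located minimum at B3LYP-D3(BJ)/def2-TZVP//B3LYP-D3(BJ)/def2-SVP in the gas phase. For the two sides of the step the computed value is a reaction energy of 0.0 kcal/mol in electronic energy between the separate, relaxed molecules of the two sides at B3LYP-D3(BJ)/def2-TZVP//B3LYP-D3(BJ)/def2-SVP in the gas phase. Going from B3LYP-D3(BJ)/def2-SVP to B3LYP-D3(BJ)/def2-TZVP//B3LYP-D3(BJ)/def2-SVP, in electronic energy in the gas phase, moves the barrier, counted from the reactant at its lowest located minimum, by 0.7 kcal/mol, which counts as about the same.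

The second single point keeps this basis set and changes the functional. Here the boryl group crosses a barrier of 2.3 kcal/mol in electronic energy above the reactant at its lowest located minimum at M06-2X/def2-TZVP//B3LYP-D3(BJ)/def2-SVP in the gas phase. The step as a whole now carries a reaction energy of -0.1 kcal/mol in electronic energy between the separate, relaxed molecules of the two sides at M06-2X/def2-TZVP//B3LYP-D3(BJ)/def2-SVP in the gas phase. Going from B3LYP-D3(BJ)/def2-SVP to M06-2X/def2-TZVP//B3LYP-D3(BJ)/def2-SVP, in electronic energy in the gas phase, lowers the barrier, counted from the reactant at its lowest located minimum, by 1.3 kcal/mol.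

A third functional appears in both basis sets met so far. With the basis set of the geometry's own level, the calculation arrives at a barrier of 0.8 kcal/mol in electronic energy above the reactant at its lowest located minimum at PBE0-D3(BJ)/def2-SVP//B3LYP-D3(BJ)/def2-SVP in the gas phase. The two sides are then separated by a reaction energy of 0.1 kcal/mol in electronic energy between the separate, relaxed molecules of the two sides at PBE0-D3(BJ)/def2-SVP//B3LYP-D3(BJ)/def2-SVP in the gas phase. Going from B3LYP-D3(BJ)/def2-SVP to PBE0-D3(BJ)/def2-SVP//B3LYP-D3(BJ)/def2-SVP, in electronic energy in the gas phase, lowers the barrier, counted from the reactant at its lowest located minimum, by 2.8 kcal/mol. In the other basis set, the saddle point stands at a barrier of 1.3 kcal/mol in electronic energy above the reactant at its lowest located minimum at PBE0-D3(BJ)/def2-TZVP//B3LYP-D3(BJ)/def2-SVP in the gas phase. The step as a whole has a reaction energy of -0.2 kcal/mol in electronic energy between the separate, relaxed molecules of the two sides at PBE0-D3(BJ)/def2-TZVP//B3LYP-D3(BJ)/def2-SVP in the gas phase. Going from B3LYP-D3(BJ)/def2-SVP to PBE0-D3(BJ)/def2-TZVP//B3LYP-D3(BJ)/def2-SVP, in electronic energy in the gas phase, lowers the barrier, counted from the reactant at its lowest located minimum, by 2.3 kcal/mol.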